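The bonds to be made and broken can be read from `FC(F)(F)c1cccc([CH2:3][OH:9])c1.FC[CH:2]=[O:5]>>FC(F)(F)c1cccc([CH:3]=[O:9])c1.FC[CH2:2][OH:5]`: H3-C2 and H9-O5 form, H3-C3 and O9-H9 break. So H3 has to pass from carbon to carbon, from C3 to C2, and H9 from oxygen to oxygen, from O9 to O5. C3-O9 rises to a double bond and C2-O5 drops to a single bond. The ring with its trifluoromethyl group on one side and the fluoromethyl group on the other are drawn alike at both ends. As drawn, from left to right, this step is an uncatalysed transfer of two hydrogens from an alcohol to a carbonyl group.

What has to be known before any barrier can be quoted for this step? A structure for the saddle point, to begin with. The calculation located it, along with the minima on both sides, at B3LYP-D3(BJ)/def2-SVP in the gas phase, and every other level named here is a single point on those geometries. Two questions are open. How high is the barrier at each level? And how far apart do the numbers of these levels lie? Energies are given in electronic energy at B3LYP-D3(BJ)/def2-SVP in the gas phase and a barrier is counted from the separated molecules, unless something else is named. The geometry's own level assigns the step a 14.2 kcal/mol barrier in electronic energy above the separated molecules at B3LYP-D3(BJ)/def2-SVP in the gas phase.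

A sceptic asks next what the same saddle point gives elsewhere. Take B3LYP/def2-SVP, the same level with its dispersion term left out. Here the calculation has a 20.2 kcal/mol barrier in electronic energy above the separated molecules at B3LYP/def2-SVP//B3LYP-D3(BJ)/def2-SVP in the gas phase. What stands at M06-2X/6-311+G(d,p), a level with another name and another basis set? The single point there yields a 23.3 kcal/mol barrier in electronic energy above the separated molecules at M06-2X/6-311+G(d,p)//B3LYP-D3(BJ)/def2-SVP in the gas phase. And what of M06-2X/def2-TZVP, with the basis set changed once again? That single point carries a 23.0 kcal/mol barrier in electronic energy above the separated molecules at M06-2X/def2-TZVP//B3LYP-D3(BJ)/def2-SVP in the gas phase.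

The barrier is one question, and the two ends of the step are another. How do the separate molecules of the left side and the right side lie against each other? The geometry's own level brings a -7.8 kcal/mol reaction energy in electronic energy between the separate, relaxed molecules of the two sides at B3LYP-D3(BJ)/def2-SVP in the gas phase. The first of the single points brings a -8.0 kcal/mol reaction energy in electronic energy between the separate, relaxed molecules of the two sides at B3LYP/def2-SVP//B3LYP-D3(BJ)/def2-SVP in the gas phase. The two remaining ones bring a -6.8 kcal/mol reaction energy in electronic energy between the separate, relaxed molecules of the two sides at M06-2X/6-311+G(d,p)//B3LYP-D3(BJ)/def2-SVP in the gas phase and a -6.7 kcal/mol reaction energy in electronic energy between the separate, relaxed molecules of the two sides at M06-2X/def2-TZVP//B3LYP-D3(BJ)/def2-SVP in the gas phase.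

How large is each difference in the barrier, level by level, once it is stated outright? The dispersion term comes up for inspection here, since it is the one thing that separates the first pair of levels. At B3LYP-D3(BJ)/def2-SVP, in electronic energy, the D3(BJ) dispersion term lowers the barrier, counted from the separated molecules, by 6.0 kcal/mol. The next level on the list stands against the geometry's own. Set against B3LYP-D3(BJ)/def2-SVP, M06-2X/6-311+G(d,p)//B3LYP-D3(BJ)/def2-SVP raises the barrier, counted from the separated molecules, by 9.1 kcal/mol; both barriers are in electronic energy in the gas phase. The remaining level takes the same test, and set against B3LYP-D3(BJ)/def2-SVP, M06-2X/def2-TZVP//B3LYP-D3(BJ)/def2-SVP raises the barrier, counted from the separated molecules, by 8.8 kcal/mol; both barriers are in electronic energy in the gas phase.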